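`[c:2]1(nc([s:6][c:7]1-[c:5]1[c:1](C)sc([n:4]1)Nc1ccccc1CC)C)[CH3:3]`
`[CH3:15][c:9]1[c:14](-[c:13]2[n:8](c(n[n:11]2)-c2ccccc2C(F)(F)F)[CH3:16])[c:12]2[cH:10]cccc2cc1`

Two thiazole rings, joined directly through the single bond C7-C5, form the core of the first molecule. The ring holding C5 also carries, on the carbon between its sulfur and N4, an amine bridge to a benzene ring with an ethyl group beside the bridge, and the ring holding C7 has a further methyl group on the carbon between its nitrogen and S6. That is `[c:2]1(nc([s:6][c:7]1-[c:5]1[c:1](C)sc([n:4]1)Nc1ccccc1CC)C)[CH3:3]`, case A. The second molecule has a triazole ring joined through C13-C14 to a naphthalene, and the triazole carbon bonded to N8 holds a benzene ring with a trifluoromethyl group beside the junction. That is `[CH3:15][c:9]1[c:14](-[c:13]2[n:8](c(n[n:11]2)-c2ccccc2C(F)(F)F)[CH3:16])[c:12]2[cH:10]cccc2cc1`, case B.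

At the moving part the two share one thing: a single bond between two ring carbons, with a ring atom on either side of each end. They part ways in the partners: thiazole meets thiazole in case A, triazole meets naphthalene in case B. In each the step is a turn about the bond between two aromatic rings, by way of the flat form. All the values below come from one route. Both geometries and energies were taken from OrbMol v2, which is a neural network potential.

Case A first, starting from the atoms that flank the axis. Around C7-C5 of case A, C1 bears a methyl group, N4 is bare, C2 bears a methyl group and S6 is bare. Which atoms pass each other? In the flat form of case A C2 lines up with N4, and S6 with C1. The twist about C7-C5 of case A reads 0° at the transition state, against about 55° in the first minimum and about 50° in the second minimum. Label check: H3 belongs to the methyl group on C2. Where C2 of case A passes N4, the nearest approach is H3···N4 at 2.69 Å. Now the energy. Counting starts at the first minimum, with gas-phase electronic energy. The path crests at a saddle point 1.3 kcal/mol above the start for case A. One starting conformer of each molecule was followed. End minus start of case A is 0.0 kcal/mol, too little to call one the lower.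

Same reading for the second drawing. Of the four atoms beside the axis of case B, C12 belongs to a fused ring, C9 bears a methyl group, N11 is bare and N8 bears a methyl group. Going through the plane brings C9 of case B past N11 and C12 past N8. At the saddle point the twist about C14-C13 of case B comes to 18°; it is about 70° in the first minimum and about 80° in the second minimum. Label check again: H15 belongs to the methyl group on C9, H16 to the methyl group on N8, and H10 to the naphthalene carbon bonded to C12. At the transition state, where C9 of case B meets N11, H15···N11 is down to 2.41 Å. At the saddle point, where C12 of case B meets N8, H10···H16 is down to 1.89 Å. In the first minimum the angle C14-C13-N8 of case B is 123°, at the saddle point 135°, in the second minimum 122°. Here the path crests at a saddle point 24.3 kcal/mol above the start for case B. The end minus the start of case B is 0.4 kcal/mol, too little to call one the lower. One saddle point was computed in each molecule, and more may exist. A note on what stands behind these energies. The potential was trained to match ωB97M-V with def2-TZVPD. Now the two drawings side by side. From case A to case B the barrier goes up by 23.0 kcal/mol. Last note to self about that gap, with the remote groups from the opening lines in mind. These molecules differ in more than the groups next to the axis.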